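Question: for the step `Fc1ccc([N+:2]#[C-:11])cc1.Cl[c:4]1[n:5][n:10][c:9](Cl)[n:3][n:6]1>>Fc1ccc([N:2]=[C:11]2[C@@:4]3(Cl)[N:5]=[N:10][C@:9]2(Cl)[N:3]=[N:6]3)cc1`, how long are the two forming bonds at the transition state, where does that transition state lie along the path, and how high is the barrier?

On seeing the structures the forecaster thought that C11 could act as the single atom of the addition because it would carry a lone pair and an empty orbital at once. The step drawn here, read from left to right, is a [4+1] cycloaddition of an isocyanide to a 1,2,4,5-tetrazine. Partner A is `[C-:11]#[N+:2]c1ccc(F)cc1`, which bears N2 and C11, and partner B is `Cl[c:4]1[n:5][n:10][c:9](Cl)[n:3][n:6]1`, which bears N3, C4, N5, N6, C9 and N10.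

The drawing can be read directly. C4 and C9 stand opposite one another in a six-membered ring, each with a chlorine, and the four nitrogens N3, N5, N6 and N10 fill the other positions. C11 is bonded to N2, and N2 bears the fluorophenyl group. Two bonds form, C11-C4 and C11-C9, and no bond breaks. In the product C11 bridges C4 and C9, N2-C11 drops from a triple to a double bond, N10-N5 and N6-N3 rise to double bonds, and C4-N5, C4-N6, N3-C9 and C9-N10 drop to single bonds.

The forecaster reasoned that the two chlorine atoms and the four ring nitrogens would make C4 and C9 strongly electrophilic, which should suit the lone pair on C11. The forecaster thought that the fluorophenyl group would temper the nucleophilicity of C11 only slightly. It reasoned that the lone pair would attack first, so the transition state should be asynchronous even with C4 and C9 equivalent by symmetry. One new bond should be well advanced at the saddle point, and the other should only be beginning. The forecaster expected the overall degree of bond formation to place the transition state in the central region. The forecaster judged that the two new sigma bonds would outweigh what the ring gives up. It expected the barrier to reflect the cost of distorting the planar ring and bending the isocyanide, and that cost should be set against the match between the electron-poor ring and the nucleophilic carbon.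

Now the calculation, starting with the geometry of the saddle point. The optimised structure has a C11-C4 distance of 2.11 Å at the transition state. The forecast of 2.08 Å for C11-C4 came out 0.03 Å too short, which counts as a hit. On the opposite side of the ring, the same structure has a C11-C9 distance of 1.99 Å. The forecast of 2.40 Å for C11-C9 came out 0.41 Å too long. The path ends with a C11-C4 distance of 1.57 Å at the product end of the path and a C11-C9 distance of 1.58 Å.

How far have the forming bonds come? Charges are IAO charges and bond orders are Wiberg bond orders in the IAO basis, at B3LYP-D3(BJ)/def2-SVP. The saddle point carries C11-C4 with a bond order of 0.33 at the transition state and C11-C9 with a bond order of 0.40. C11-C4 has made 39% of its change in bond order, and C11-C9 has made 48% of its change in bond order. The two forming bonds have made 43% of their change in bond order on average. The step has a synchronicity of 0.90 at the transition state. The blind forecast that the transition state would be central holds: the transition state is central. Along the path the bonds change in one stage.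

The ring bonds belong to the same structure. The nitrogen pairs stand at N6-N3 with a bond order of 1.59 at the transition state and N10-N5 with a bond order of 1.59. The bonds around C4 stand at C4-N6 with a bond order of 1.21 and C4-N5 with a bond order of 1.21, and those around C9 at N3-C9 with a bond order of 1.19 and C9-N10 with a bond order of 1.19.

What happens to the charge? At the saddle point, partner A has given up 0.25 e of charge at the transition state, and partner B has taken up 0.25 e of charge at the transition state. C11 carries -0.11 e on C11 at the reactant end of the path and then 0.08 e on C11 at the transition state. Among the orbitals of the separate partners, the gap from the HOMO of partner A to the LUMO of partner B at B3LYP-D3(BJ)/def2-SVP, 3.5 eV, is smaller than the gap from the HOMO of partner B to the LUMO of partner A at B3LYP-D3(BJ)/def2-SVP, 5.8 eV.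

The energy comes next. Unless something else is named, barriers are counted from the separated molecules and given in electronic energy, in the gas phase, at M06-2X/def2-TZVP//B3LYP-D3(BJ)/def2-SVP. The electronic distortion energy of partner A at B3LYP-D3(BJ)/def2-SVP in the gas phase, 0.3 kcal/mol, is smaller than that of partner B, 30.2 kcal/mol. The two partners in those shapes meet with an electronic interaction energy of -20.9 kcal/mol between the two distorted partners at the transition state at B3LYP-D3(BJ)/def2-SVP in the gas phase. The whole step comes out at a -1.0 kcal/mol reaction energy between the separate, relaxed molecules of the two sides, in electronic energy at M06-2X/def2-TZVP//B3LYP-D3(BJ)/def2-SVP in the gas phase.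

How high is the climb to the saddle point? One set of structures, the saddle point and the minima on both sides as optimised at B3LYP-D3(BJ)/def2-SVP, gives a barrier in electronic energy above the separated molecules in the gas phase of 9.7 kcal/mol at B3LYP-D3(BJ)/def2-SVP, 4.3 kcal/mol at PBE0-D3(BJ)/def2-SVP, 7.6 kcal/mol at PBE0-D3(BJ)/def2-TZVP, 14.2 kcal/mol at ωB97M-V/def2-TZVP and 14.7 kcal/mol at M06-2X/def2-TZVP. The blind forecast of 20.0 kcal/mol for the barrier in electronic energy above the separated molecules at M06-2X/def2-TZVP//B3LYP-D3(BJ)/def2-SVP in the gas phase came out 5.3 kcal/mol too high.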